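For `NC(=O)[C:8](CCCC/[CH:6]=[CH:9]/[CH:1]=[CH2:3])=[CH2:5]>>NC(=O)[C@:8]12CCCC[C@H:6]1[CH:9]=[CH:1][CH2:3][CH2:5]2`, the bonds that have to be made are C3-C5 and C6-C8. In the same step C3-C1, C9-C6 and C5-C8 each drop to a single bond, and C1-C9 rises to a double bond. As drawn, from left to right, this step is an intramolecular Diels-Alder reaction. The amide group stands on C8, and four methylene groups link C8 to C6. The drawn product holds two six-membered rings that share one bond.

How high is the barrier to this step, and what is its reaction energy? How far do those two numbers differ from one level to another? All of these questions concern one saddle point. The calculation locates it as cis: the two rings meet at a reacting carbon-carbon bond, and the two atoms on its carbons that lie in neither ring are on the same side of that bond, so the ring fusion is cis. It is also s-trans: the non-reacting carbonyl group on C8 has its oxygen on the side of its bond to C8 away from the double bond C5-C8. This saddle point and the minima on both sides were optimised at B3LYP-D3(BJ)/def2-SVP in gas phase, and each other level below is a single point on those structures.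

The level is B3LYP-D3(BJ)/def2-SVP in the gas phase and the energies are given in electronic energy, unless something else is named; a barrier is counted from the reactant at its lowest located minimum. On that footing the step has a barrier in electronic energy above the reactant at its lowest located minimum at B3LYP-D3(BJ)/def2-SVP in the gas phase that comes to 24.2 kcal/mol. For the reaction as a whole there is a reaction energy in electronic energy between the separate, relaxed molecules of the two sides at B3LYP-D3(BJ)/def2-SVP in the gas phase that comes to -36.0 kcal/mol.

The first level to examine differs from the geometry's own in its basis set alone. There the step has a barrier in electronic energy above the reactant at its lowest located minimum at B3LYP-D3(BJ)/6-31G(d)//B3LYP-D3(BJ)/def2-SVP in the gas phase that comes to 24.2 kcal/mol, and the two sides are joined by a reaction energy in electronic energy between the separate, relaxed molecules of the two sides at B3LYP-D3(BJ)/6-31G(d)//B3LYP-D3(BJ)/def2-SVP in the gas phase that comes to -35.2 kcal/mol. Set against the starting level, in electronic energy in the gas phase, the change from B3LYP-D3(BJ)/def2-SVP to B3LYP-D3(BJ)/6-31G(d)//B3LYP-D3(BJ)/def2-SVP moves the barrier, counted from the reactant at its lowest located minimum, by 0.1 kcal/mol, which counts as about the same.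

The next level keeps that basis set and leaves out the dispersion term. Its entry is a barrier in electronic energy above the reactant at its lowest located minimum at B3LYP/6-31G(d)//B3LYP-D3(BJ)/def2-SVP in the gas phase that comes to 30.2 kcal/mol. Beside it stands a reaction energy in electronic energy between the separate, relaxed molecules of the two sides at B3LYP/6-31G(d)//B3LYP-D3(BJ)/def2-SVP in the gas phase that comes to -30.8 kcal/mol. Measured from the starting level, in electronic energy in the gas phase, the change from B3LYP-D3(BJ)/def2-SVP to B3LYP/6-31G(d)//B3LYP-D3(BJ)/def2-SVP raises the barrier, counted from the reactant at its lowest located minimum, by 6.0 kcal/mol.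

Another functional and another basis set come together in M06-2X/6-311+G(d,p). The step now carries a barrier in electronic energy above the reactant at its lowest located minimum at M06-2X/6-311+G(d,p)//B3LYP-D3(BJ)/def2-SVP in the gas phase that comes to 27.7 kcal/mol, and the reaction carries a reaction energy in electronic energy between the separate, relaxed molecules of the two sides at M06-2X/6-311+G(d,p)//B3LYP-D3(BJ)/def2-SVP in the gas phase that comes to -38.7 kcal/mol. Here, in electronic energy in the gas phase, the change from B3LYP-D3(BJ)/def2-SVP to M06-2X/6-311+G(d,p)//B3LYP-D3(BJ)/def2-SVP raises the barrier, counted from the reactant at its lowest located minimum, by 3.4 kcal/mol.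

Two levels remain, and they share one basis set. The first of them, PBE0-D3(BJ)/def2-TZVP, yields a barrier in electronic energy above the reactant at its lowest located minimum at PBE0-D3(BJ)/def2-TZVP//B3LYP-D3(BJ)/def2-SVP in the gas phase that comes to 23.9 kcal/mol. Its figure for the reaction is a reaction energy in electronic energy between the separate, relaxed molecules of the two sides at PBE0-D3(BJ)/def2-TZVP//B3LYP-D3(BJ)/def2-SVP in the gas phase that comes to -41.7 kcal/mol. For this pair of levels, in electronic energy in the gas phase, the change from B3LYP-D3(BJ)/def2-SVP to PBE0-D3(BJ)/def2-TZVP//B3LYP-D3(BJ)/def2-SVP moves the barrier, counted from the reactant at its lowest located minimum, by 0.3 kcal/mol, which counts as about the same.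

The round closes with ωB97X-D/def2-TZVP, which yields a barrier in electronic energy above the reactant at its lowest located minimum at ωB97X-D/def2-TZVP//B3LYP-D3(BJ)/def2-SVP in the gas phase that comes to 30.9 kcal/mol. Its figure for the reaction is a reaction energy in electronic energy between the separate, relaxed molecules of the two sides at ωB97X-D/def2-TZVP//B3LYP-D3(BJ)/def2-SVP in the gas phase that comes to -38.6 kcal/mol. The last comparison with the starting level is this: in electronic energy in the gas phase, the change from B3LYP-D3(BJ)/def2-SVP to ωB97X-D/def2-TZVP//B3LYP-D3(BJ)/def2-SVP raises the barrier, counted from the reactant at its lowest located minimum, by 6.7 kcal/mol.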